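Which bonds have to be made and broken in `c1cc(cc2c1C([C@](O)(c1c(OC[CH:9]=[CH2:8])[c:3]c(OC)c(CC=C(C)C)c1)CO2)=O)O>>C(=C(C)C)Cc1c(OC)[c:3]2c(OC[C@@H:9]2[CH2:8])c(c1)[C@@]1(O)C(=O)c2c(OC1)cc(O)cc2`? C9-C3 forms, and no bond is drawn as breaking. C8-C9 falls to a single bond.

The drawing shows an attack of an aryl radical on an allyl group that closes a five-membered ring.

Which groups sit on the reacting atoms? In the reactant, C3 is the ring carbon that carries the radical. Its two neighbours in the ring bear the methoxy group and the oxygen of the allyl ether. C9 is the inner alkene carbon, bonded to C8 and to the methylene group on that oxygen. C8 is the terminal methylene of the allyl group. In the product, C9 is bonded to C3 and carries C8 as a methylene radical outside the new ring.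

How far apart are C9 and C3 at the saddle point, and what does the new bond measure in the product? The calculation places C9-C3 at 2.26 Å at the transition state and C9-C3 at 1.52 Å at the product end.

And C8-C9, the double bond of the reactant? Its computed lengths run through C8-C9 at 1.32 Å at the path's start, C8-C9 at 1.35 Å at the transition state and C8-C9 at 1.48 Å at the path's end.

What is the barrier, and where does the step finish on the energy scale? For the energies, counting starts at the starting minimum, with gas-phase electronic energy. OrbMol v2 (a neural network potential) provided both energies and geometries. This step has a barrier of 3.4 kcal/mol. It comes with a -30.8 kcal/mol reaction energy, from one end of the path to the other. The barrier comes from a single starting conformer. The potential was trained to match ωB97M-V in def2-TZVPD.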